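The question is how high the barrier of this step stands, and what that figure depends on. In the ketene `C[C:6](C)=[C:4]=O`, C6 carries two methyl groups and C4 carries the oxygen. In the alkyne `c1coc([C:7]#[CH:1])c1`, C7 carries the furan ring and C1 carries a hydrogen. The whole step is `C[C:6](C)=[C:4]=O.c1coc([C:7]#[CH:1])c1>>C[C:6]1(C)[C:4](=O)[CH:1]=[C:7]1c1ccco1`. Two bonds form, C6-C7 and C4-C1, while C6-C4 drops to a single bond and C1-C7 to a double bond. As drawn, from left to right, this step is a [2+2] cycloaddition of a ketene with an alkyne to a cyclobutenone.

From the structures one would expect the electrophilic central carbon C4 to attack C1 at the alkyne end. The forecaster reasoned that the furan ring on C7 would push density toward C1. It thought that the two methyl groups on C6 would make the ketene less electrophilic and would raise the barrier. The alkyne was thought to be a less willing partner than an alkene because its linear triple bond would have to bend. The forecaster reasoned that two pi bonds would be exchanged for two new sigma bonds. It expected the four-membered ring to claw part of that gain back. It expected conjugation of the enone with the furan ring to add a little stabilisation. The forecaster concluded that the step should run clearly downhill.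

The level is ωB97M-V/def2-TZVP//B3LYP-D3(BJ)/def2-SVP in the gas phase and the energies are given in electronic energy, unless something else is named; a barrier is counted from the separated molecules. The calculation gives a 22.2 kcal/mol barrier in electronic energy above the separated molecules at ωB97M-V/def2-TZVP//B3LYP-D3(BJ)/def2-SVP in the gas phase. As for this climb, the blind forecast of 28.0 kcal/mol for the barrier in electronic energy above the separated molecules at ωB97M-V/def2-TZVP//B3LYP-D3(BJ)/def2-SVP in the gas phase came out 5.8 kcal/mol too high.

Now the kind of energy changes while the saddle point stays the same. Adding zero-point energy brings a 22.5 kcal/mol barrier in electronic energy with zero-point energy above the separated molecules at ωB97M-V/def2-TZVP//B3LYP-D3(BJ)/def2-SVP in the gas phase. Enthalpy brings a 22.3 kcal/mol barrier in enthalpy above the separated molecules at ωB97M-V/def2-TZVP//B3LYP-D3(BJ)/def2-SVP in the gas phase. The harmonic free energy comes to a 33.6 kcal/mol barrier in free energy (harmonic, 1 atm) above the separated molecules at ωB97M-V/def2-TZVP//B3LYP-D3(BJ)/def2-SVP in the gas phase. Treating the low modes separately yields a 34.9 kcal/mol barrier in free energy (low modes after Grimme, 1 atm) above the separated molecules at ωB97M-V/def2-TZVP//B3LYP-D3(BJ)/def2-SVP in the gas phase. A standard state names the reference concentration or pressure at which a free energy is quoted, and for dissolved molecules that reference is a fixed molar concentration. On that reference the harmonic treatment yields a 31.7 kcal/mol barrier in free energy (harmonic, 1 M) above the separated molecules at ωB97M-V/def2-TZVP//B3LYP-D3(BJ)/def2-SVP in the gas phase. The low-mode treatment then stands at a 33.0 kcal/mol barrier in free energy (low modes after Grimme, 1 M) above the separated molecules at ωB97M-V/def2-TZVP//B3LYP-D3(BJ)/def2-SVP in the gas phase.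

The level of theory is the next thing to vary, on unchanged structures. Keeping the structures of the saddle point and of the minima on both sides as B3LYP-D3(BJ)/def2-SVP gave them, the barrier in electronic energy above the separated molecules in the gas phase is 14.4 kcal/mol at B3LYP-D3(BJ)/def2-SVP, 18.9 kcal/mol at M06-2X/6-31G(d), 14.3 kcal/mol at PBE0-D3(BJ)/def2-TZVP, 20.0 kcal/mol at ωB97X-D/def2-SVP and 22.2 kcal/mol at ωB97M-V/def2-TZVP. Set against the geometry's own level, going from B3LYP-D3(BJ)/def2-SVP to M06-2X/6-31G(d)//B3LYP-D3(BJ)/def2-SVP, in electronic energy in the gas phase, raises the barrier, counted from the separated molecules, by 4.5 kcal/mol. In the same comparison, going from B3LYP-D3(BJ)/def2-SVP to ωB97X-D/def2-SVP//B3LYP-D3(BJ)/def2-SVP, in electronic energy in the gas phase, raises the barrier, counted from the separated molecules, by 5.6 kcal/mol. The remaining case is this: going from B3LYP-D3(BJ)/def2-SVP to PBE0-D3(BJ)/def2-TZVP//B3LYP-D3(BJ)/def2-SVP, in electronic energy in the gas phase, moves the barrier, counted from the separated molecules, by 0.1 kcal/mol, which counts as about the same.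

The step ends in the cyclobutenone. The path reaches a reaction energy of -43.8 kcal/mol in electronic energy between the minima at the two ends of the path at ωB97M-V/def2-TZVP//B3LYP-D3(BJ)/def2-SVP in the gas phase. The geometry's own level has a reaction energy of -45.0 kcal/mol in electronic energy between the minima at the two ends of the path at B3LYP-D3(BJ)/def2-SVP in the gas phase. The calculation also has a reaction energy of -49.0 kcal/mol in electronic energy between the separate, relaxed molecules of the two sides at ωB97M-V/def2-TZVP//B3LYP-D3(BJ)/def2-SVP in the gas phase. The blind forecast of -38.0 kcal/mol for the reaction energy in electronic energy between the separate, relaxed molecules of the two sides at ωB97M-V/def2-TZVP//B3LYP-D3(BJ)/def2-SVP in the gas phase came out 11.0 kcal/mol too high.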